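`COc1ccccc1[C:9]1=[C:3](C#N)[C@H:5]2O[C@@H:7]1[CH:8]=[CH:6]2>>COc1ccccc1[C:9]#[C:3]C#N.o1[cH:5][cH:6][cH:8][cH:7]1`

`CCC[C:9]1=[C:3](C#N)[C@H:5]2O[C@@H:7]1[CH:8]=[CH:6]2>>CCC[C:9]#[C:3]C#N.o1[cH:5][cH:6][cH:8][cH:7]1`

Taken from left to right as drawn, the one reaction is a retro-Diels-Alder loss of an alkyne from a 7-oxanorbornadiene to a furan and so is the other.

The single change between the two reactions is the group on C9: the 2-methoxyphenyl member carries a 2-methoxyphenyl group there, the propyl member a propyl group. On the left-hand side of each reaction stands one bicyclic molecule. An oxygen atom bridges C5 and C7, which are also joined through C3 and C9 on one side and through C6 and C8 on the other. C9-C3 and C6-C8 are drawn as double bonds, and C3 carries a cyano group. On the right-hand side stand two separate molecules: a furan, whose ring is the oxygen atom with C5, C6, C8 and C7, and an alkyne holding C9 and C3.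

The same bonds change in both members. C5-C3 breaks and C7-C9 breaks, and this parts the furan from the alkyne. C9-C3 rises to a triple bond. C5-C6 rises to a double bond, C8-C7 rises to a double bond, and C6-C8 drops to a single bond.

The changed group sits directly on C9, an atom whose bonds change. On the left-hand side C9 is a ring carbon; on the right-hand side it is one end of the alkyne's triple bond. The furan is the same molecule in both members. In the 2-methoxyphenyl member the methoxy group stands further off, on the benzene ring carbon next to the one bound to C9.

At neither level is a structure relaxed again: reactants and products stand as optimised at B3LYP-D3(BJ)/def2-SVP; right-hand side less left-hand side, taken between the separate, relaxed molecules of the two sides: that is either member's reaction energy; a difference of 1.0 kcal/mol or less is too close to call; above that, the lower reaction energy is the more negative or less positive one; only the level changes; the reaction energies stay electronic and in the gas phase.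

At B3LYP-D3(BJ)/def2-SVP, 13.8 kcal/mol is computed as the reaction energy of the 2-methoxyphenyl member, 11.5 kcal/mol as that of the propyl member; the difference comes to 2.3 kcal/mol, and the lower value belongs to the propyl member.

Taken at ωB97M-V/def2-TZVP, the reaction energy is 18.0 kcal/mol in the 2-methoxyphenyl member's case and 16.1 kcal/mol in the propyl member's: the propyl member is lower in reaction energy by 1.9 kcal/mol.

The difference, the propyl member's reaction energy less the 2-methoxyphenyl member's, is itself a reaction energy: that of a formal exchange, the propyl member's reaction run forwards and the 2-methoxyphenyl member's run backwards.

From B3LYP-D3(BJ)/def2-SVP to ωB97M-V/def2-TZVP, +4.2 kcal/mol is the shift of the 2-methoxyphenyl member's reaction energy and +4.6 kcal/mol that of the propyl member's: the difference goes from -2.3 kcal/mol to -1.9 kcal/mol, a change of 0.4 kcal/mol.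

Within the class (202 counted pairs from 157 reactions), 0.4 kcal/mol is the median size of a difference's change, 1.8 kcal/mol that of a reaction energy's shift; in eight pairs out of ten the change is 1.2 kcal/mol or less; ranking is possible at B3LYP-D3(BJ)/def2-SVP for 108 pairs: at ωB97M-V/def2-TZVP the ranking comes out the same in 98, opposite in none, too close to call in 10; this pair is part of that count.

On a further pair from this class, carry the difference at B3LYP-D3(BJ)/def2-SVP over unchanged; eight times out of ten the difference at ωB97M-V/def2-TZVP lies within 1.2 kcal/mol of that; of the 108 ranked pairs the ranking survives in 98; single reaction energies are shifted at least twice as much, 1.8 kcal/mol against 0.4 kcal/mol in the median; what is measured is the change of level, not the error of either level.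

Held against that rule, this pair's difference changes by 0.4 kcal/mol, within the rule's 1.2 kcal/mol; the ranking is the same both times: the propyl member lies lower at B3LYP-D3(BJ)/def2-SVP and at ωB97M-V/def2-TZVP.

How often such an estimate holds was counted on some computed cases of the class; for further cases it may hold less often.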